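Look at the drawing of this step with me: `[CH2:3]=[N+:1]=[N-:2].C1CC1[C:4]#[CH:6]>>C1CC1[C:4]1=[CH:6][N:2]=[N:1][CH2:3]1`. What sits on the reacting atoms? C3 carries two hydrogens and is bonded to N1, which bears the formal plus charge, while N2 at the end of the chain bears the formal minus charge. On the other partner, a cyclopropyl group sits on C4, and C6 carries a single hydrogen. As drawn, from left to right, this step is a 1,3-dipolar cycloaddition of a diazo compound to an alkyne.

Which bonds change? C3-C4 forms and N2-C6 forms. C3-N1 drops to a single bond, and C4-C6, drawn triple on the left, is drawn double on the right. The product holds a five-membered ring, with the cyclopropyl group still on C4. At the saddle point, the reacting atoms form a ring of five atoms.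

That saddle point and the minima on both sides were optimised at B3LYP-D3(BJ)/def2-SVP, and every other level you meet today is a single point on those geometries. So what do you ask? How high is the barrier at the geometry's own level? What does each other level give? And how far apart do those numbers lie?

Here the level is B3LYP-D3(BJ)/def2-SVP in the gas phase, energies are told in electronic energy and a barrier is measured from the separated molecules, save where something else is named. For the geometry's own level, the calculation arrives at a barrier that comes to 15.1 kcal/mol in electronic energy above the separated molecules at B3LYP-D3(BJ)/def2-SVP in the gas phase. Now change the basis set: on those geometries you get a barrier that comes to 17.1 kcal/mol in electronic energy above the separated molecules at B3LYP-D3(BJ)/def2-TZVP//B3LYP-D3(BJ)/def2-SVP in the gas phase. Now change the functional and keep that basis set: on the same geometries you get a barrier that comes to 20.0 kcal/mol in electronic energy above the separated molecules at ωB97X-D/def2-TZVP//B3LYP-D3(BJ)/def2-SVP in the gas phase.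

What about the reaction energy, taken in the same order? The geometry's own level gives a reaction energy of -54.1 kcal/mol in electronic energy between the separate, relaxed molecules of the two sides at B3LYP-D3(BJ)/def2-SVP in the gas phase. The next level, on the same geometries, gives a reaction energy of -49.3 kcal/mol in electronic energy between the separate, relaxed molecules of the two sides at B3LYP-D3(BJ)/def2-TZVP//B3LYP-D3(BJ)/def2-SVP in the gas phase. The last level, again on those geometries, comes out with a reaction energy of -55.3 kcal/mol in electronic energy between the separate, relaxed molecules of the two sides at ωB97X-D/def2-TZVP//B3LYP-D3(BJ)/def2-SVP in the gas phase.

Now back to the barrier, and set each other level beside the geometry's own level. What does the change of basis set do? Going from B3LYP-D3(BJ)/def2-SVP to B3LYP-D3(BJ)/def2-TZVP//B3LYP-D3(BJ)/def2-SVP, in electronic energy in the gas phase, raises the barrier, counted from the separated molecules, by 2.0 kcal/mol. And the remaining level, held against that same starting level? Going from B3LYP-D3(BJ)/def2-SVP to ωB97X-D/def2-TZVP//B3LYP-D3(BJ)/def2-SVP, in electronic energy in the gas phase, raises the barrier, counted from the separated molecules, by 4.9 kcal/mol.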